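The forecaster pictured a cycloaddition of the azide across the carbon-carbon double bond of the alkene. Partner A is `[N-:5]=[N+:8]=[N:3]c1ccc(Cl)cc1`, which bears N3, N5 and N8, and partner B is `[CH2:6]=[C:4](C)[N+](=O)[O-]`, which bears C4 and C6. N3 bears the chlorophenyl ring, N5 is the terminal nitrogen and N8 is the central one. C4 bears a methyl group and the nitro group, and C6 is the methylene end. Two new bonds form, N3-C6 and N5-C4, and the product contains a five-membered ring of N3, N8, N5, C4 and C6.

The forecaster reasoned that C6 should be open to attack and should carry the larger coefficient of the empty orbital. It reasoned that a methyl and a nitro group on C4 should make approach to that carbon difficult. The forecaster therefore expected N3-C6 to be clearly the shorter of the two new bonds at the transition state, and it expected N5-C4 to stay long. Neither bond was expected to come near its final length. The forecaster judged that the pi bonds of the reactants would be stretched only slightly. It concluded that the transition state should be central. For the barrier, the forecaster argued that bending the azide and pyramidalizing the alkene should cost energy. It reasoned that the nitro group should repay part of that cost by narrowing the frontier-orbital gap. The forecaster also expected the union of two molecules to lose entropy, which would add a further cost to the free energy. It reasoned that the barrier should be the sum of the electronic part and that entropic part.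

In the calculation, along the path the bonds change in one stage. At the saddle point the reacting atoms form a ring of five atoms. The optimised structure has N3-C6 at 2.04 Å at the transition state, and the forecast of 2.15 Å for N3-C6 is 0.11 Å longer than the calculated value and counts as a hit. The other end of the ring closure has N5-C4 at 2.19 Å; the forecast of 2.45 Å for N5-C4 is 0.26 Å longer than the calculated value. For comparison, the path ends with N3-C6 at 1.46 Å at the product end of the path and N5-C4 at 1.49 Å.

The next question is how far the bonding has changed, and here charges are IAO charges and bond orders are Wiberg bond orders in the IAO basis, at B3LYP-D3(BJ)/def2-SVP. The two new bonds show an N3-C6 bond order of 0.40 at the transition state and an N5-C4 bond order of 0.31. The other three bonds of the ring carry an N3-N8 bond order of 1.37, a C6-C4 bond order of 1.46 and an N5-N8 bond order of 2.15. N3-C6 stands at 41% of its change in bond order, and N5-C4 stands at 32% of its change in bond order. The two forming bonds have made 37% of their change in bond order on average, with a synchronicity of 0.87 at the transition state. The blind forecast that the transition state would be central does not hold: the saddle point is early.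

The frontier orbitals of the two molecules come next. The calculation places the HOMO of partner A at -6.4 eV at B3LYP-D3(BJ)/def2-SVP and the LUMO of partner B at -2.5 eV at B3LYP-D3(BJ)/def2-SVP. The gap from the HOMO of partner A to the LUMO of partner B at B3LYP-D3(BJ)/def2-SVP, 3.9 eV, is smaller than the gap from the HOMO of partner B to the LUMO of partner A at B3LYP-D3(BJ)/def2-SVP, 6.7 eV. Turning to the flow of electrons, partner A has given up 0.05 e of charge at the transition state, and partner B has taken up 0.05 e of charge at the transition state. Atom by atom, the path takes N3 with a charge of -0.25 e at the reactant end of the path to N3 with a charge of -0.16 e at the transition state. At the other reacting centre it takes C4 with a charge of 0.06 e at the reactant end of the path to C4 with a charge of 0.03 e at the transition state.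

Energies close the account. Here what follows is free energy (harmonic, 1 atm) at ωB97M-V/def2-TZVP on geometries from B3LYP-D3(BJ)/def2-SVP in the gas phase wherever nothing else is named, with each barrier counted from the separated molecules. The overall step comes with a reaction energy in free energy (harmonic, 1 atm) between the separate, relaxed molecules of the two sides at ωB97M-V/def2-TZVP//B3LYP-D3(BJ)/def2-SVP in the gas phase that comes to -12.5 kcal/mol. The climb to the saddle point comes out as a 30.6 kcal/mol barrier in free energy (harmonic, 1 atm) above the separated molecules at ωB97M-V/def2-TZVP//B3LYP-D3(BJ)/def2-SVP in the gas phase. The blind forecast of 27.0 kcal/mol for the barrier in free energy (harmonic, 1 atm) above the separated molecules at ωB97M-V/def2-TZVP//B3LYP-D3(BJ)/def2-SVP in the gas phase lies 3.6 kcal/mol under the calculated value.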